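The forecaster saw the drawn structures, the bonds that change, the level, the medium and what was asked. It saw no number of the calculation: no energy, no length and no bond order. The step as drawn runs `C[Se@@:2](=[O:6])[C:8]1([CH:9]2CCCC2)CCC1>>C[Se:2][OH:6].C1C[C:8](=[C:9]2CCCC2)C1`.

The step drawn here, read from left to right, is a selenoxide syn elimination.

What stands in the drawing? The reactant holds a cyclobutane ring and a cyclopentane ring, linked by a single bond. The carbon of that link in the cyclobutane is C8, which also carries Se2. Its partner in the cyclopentane is C9, which carries H9. Se2 further carries a methyl group and the oxygen O6. In this step H9-O6 forms, H9-C9 and C8-Se2 break, C9-C8 rises to a double bond, and Se2-O6 drops to a single bond. The products are `C[Se]O`, with the hydrogen on oxygen, and the alkene `C1CCC(=C2CCC2)C1`, whose double bond joins the two rings.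

What barrier should such a step have? The forecaster reasoned that the selenoxide oxygen should be strongly basic. It thought the carbon-selenium bond would be weak and long. The forecaster argued that losing selenium from the fully substituted ring carbon C8 should pull the barrier down. It expected the tetrasubstituted alkene to be well stabilised, and that should pull the barrier down as well. The forecaster concluded that the barrier should lie below that of a simple secondary selenoxide.

What should the transition state look like? The forecaster pictured one cyclic transition state in which O6 would take H9 from C9 and C8-Se2 would stretch. It expected the hydrogen to have moved only part of the way. It also expected H9-C9 and H9-O6 to be close in length, given how near C9 and O6 would lie in the ring. The forecaster reasoned that the energy released and the relief at the substituted ring carbon should place the transition state early.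

Now to the calculation, and to the motion at the saddle point. It locates a transition state with a single imaginary frequency of 678i cm-1, and the path has a single stage. Of the stretching of the three forming and breaking bonds in the imaginary mode, H9-O6 makes up 57%, and of the stretching of the three forming and breaking bonds in the imaginary mode, H9-C9 makes up 41%. Of the stretching of the three forming and breaking bonds in the imaginary mode, C8-Se2 makes up 1%.

Where does the hydrogen stand? The reactant has H9-C9 at 1.10 Å at the reactant end of the path. The optimised saddle structure shows H9-C9 at 1.26 Å at the transition state. The forecast of 1.32 Å for H9-C9 is 0.06 Å longer than the calculated value and counts as a hit. The forming bond ends with H9-O6 at 0.98 Å at the product end of the path. On the way there the calculation has H9-O6 at 1.35 Å at the transition state, and the forecast of 1.32 Å for H9-O6 is 0.03 Å shorter than the calculated value and counts as a hit.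

What of the bond to selenium? The reactant holds C8-Se2 at 2.05 Å at the reactant end of the path. The computed saddle structure has C8-Se2 at 2.55 Å at the transition state. Around the link between the rings the four reacting atoms show an angle H9-C9-C8-Se2 of -1° at the transition state.

Bond orders and charges come next: the charges are IAO charges and the bond orders are of Wiberg's kind, in the IAO basis, at B3LYP-D3(BJ)/def2-SVP. The computed structure has H9-C9 with a bond order of 0.53 at the transition state and H9-O6 with a bond order of 0.35. Beside them stand C8-Se2 with a bond order of 0.40 and C9-C8 with a bond order of 1.27.

How far has each bond come? H9-C9 stands at 43% of its change in bond order, and H9-O6 stands at 42% of its change in bond order. At the transition state, H9-C9 and H9-O6 are about equally far along, and along the path H9-C9 and H9-O6 change together. C8-Se2 stands at 50% of its change in bond order at the transition state. The three forming and breaking bonds have made 45% of their change in bond order on average, with a synchronicity of 0.95 at the transition state. The blind forecast that the transition state would be early does not hold: the transition state is central.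

How do the charges on selenium and oxygen stand? The reactant has Se2 with a charge of 1.04 e at the reactant end of the path and O6 with a charge of -0.87 e. The saddle structure shows Se2 with a charge of 0.67 e at the transition state and O6 with a charge of -0.73 e.

The energies remain. Unless something else is named, an energy here is an electronic energy with zero-point energy at M06-2X/def2-TZVP on geometries from B3LYP-D3(BJ)/def2-SVP in the gas phase and a barrier is counted from the minimum at the reactant end of the path. For the whole step the calculation has a reaction energy that comes to -12.2 kcal/mol between the minima at the two ends of the path, in electronic energy with zero-point energy at M06-2X/def2-TZVP//B3LYP-D3(BJ)/def2-SVP in the gas phase.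

How high is the saddle point? The calculation gives a 20.4 kcal/mol barrier above the minimum at the reactant end of the path, in electronic energy with zero-point energy at M06-2X/def2-TZVP//B3LYP-D3(BJ)/def2-SVP in the gas phase. The blind forecast of 12.0 kcal/mol for the barrier in electronic energy with zero-point energy above the minimum at the reactant end of the path at M06-2X/def2-TZVP//B3LYP-D3(BJ)/def2-SVP in the gas phase lies 8.4 kcal/mol under the calculated value.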